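How far along its path does the saddle point of this step lie, and where does that stand among steps of its own kind?

Let us begin at the reactant end of the path, before any bond has started to change, and read the two partners as they are drawn. The whole step, with labels on the reacting atoms, is `C[C:3]#[N+:6][CH2-:9].C[C:4]#[C:8]c1ccco1>>C[C:3]1=[N:6][CH2:9][C:4](C)=[C:8]1c1ccco1`. The step drawn here, read from left to right, is a 1,3-dipolar cycloaddition of a nitrile ylide to an alkyne.

Take the nitrile ylide, `C[C:3]#[N+:6][CH2-:9]`, atom by atom. N6 stands in the middle of the chain C3, N6, C9. C3 is joined to N6 by a triple bond and bears a methyl group. N6 carries the formal positive charge. C9 is a methylene end, joined to N6 by a single bond, and it carries the formal negative charge.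

Now the alkyne, `C[C:4]#[C:8]c1ccco1`. Its triple bond is C8-C4. C4 bears a methyl group. C8 bears a furan ring, attached through the ring carbon next to the ring oxygen. Neither alkyne carbon carries a hydrogen.

Which atoms meet? Look at the product, `C[C:3]1=[N:6][CH2:9][C:4](C)=[C:8]1c1ccco1`, and follow the labels. C3 is now bonded to C8, and C9 is now bonded to C4. Two bonds form, then: C3-C8 and C9-C4. The new bond C3-C8 joins the methyl-bearing end of the ylide chain to the furan-bearing carbon of the alkyne. The new bond C9-C4 joins the methylene end to the methyl-bearing carbon of the alkyne. C8-C4 drops to a double bond. No bond breaks in the drawn structures.

The product holds a five-membered ring made of C3, N6, C9, C4 and C8. In that ring a double bond joins C3 to N6, and C9 is a methylene group lying between N6 and C4. The formal charges of the ylide are gone from the drawing. The substituents stay where they were: a methyl group on C3, a methyl group on C4 and the furan ring on C8.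

How far a bond has come means the share that it has made of its change in Wiberg bond order between the path's two ends; energies are electronic, at B3LYP-D3(BJ)/def2-SVP, in the gas phase, counted from the complex of the two partners. The step has a barrier of 11.6 kcal/mol and a reaction energy of -86.2 kcal/mol. The saddle point in numbers: C3-C8 2.51 Å (bond order 0.17) and C9-C4 2.53 Å (bond order 0.19). At the saddle point the two forming bonds have come 17% of their way on the mean; its class, 94 steps computed alike, has a median of 18%, with eight of ten from 15% to 20%: this step lies inside that span. Up to a reaction energy of -88.7 kcal/mol, their median, these steps make up the more downhill half, with saddle points at a median of 17%; the other half at 19%: in this class the bonds have come less far at the saddle points of the more downhill steps; this step is of the less downhill half. Three classes computed alike, in the order of their median reaction energies, each with that median and with the median of how far the bonds have come at its saddle points: this step's own class, 94 steps: -88.7 kcal/mol, 18%; 165 steps of the kind a [3,3]-sigmatropic rearrangement of an allylic cyanate or thiocyanate to an isocyanate or isothiocyanate: -29.7 kcal/mol, 38%; 624 steps of the kind a [1,5]-sigmatropic hydrogen shift: -1.7 kcal/mol, 49%. A next step of this step's class has 3 points to allow for around the class's median: eight of ten or more of its steps keep within that; less far the more downhill that next step is.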